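What can be trusted before any energy is known? Only the drawing, so the drawing comes first. The nitrone is `C1CC1[N+:2](=[CH2:7])[O-:5]`: its nitrogen N2 carries a cyclopropyl group and a formal positive charge, its oxygen O5 carries a formal negative charge, and its carbon C7 carries nothing but two hydrogens. The alkyne is `Brc1ccc([C:3]#[CH:6])cc1`, with a bromophenyl group on its inner carbon C3 and one hydrogen on its terminal carbon C6.

What has to change? Two new bonds are needed, and the alkyne can meet the nitrone either way round. One way is drawn as `C1CC1[N+:2](=[CH2:7])[O-:5].Brc1ccc([C:3]#[CH:6])cc1>>Brc1ccc([C:3]2=[CH:6][O:5][N:2](C3CC3)[CH2:7]2)cc1`: C7-C3 and O5-C6 form, and this is the substituted carbon at carbon path. The other is drawn as `C1CC1[N+:2](=[CH2:7])[O-:5].Brc1ccc([C:3]#[CH:6])cc1>>Brc1ccc([C:3]2=[CH:6][CH2:7][N:2](C3CC3)[O:5]2)cc1`: C7-C6 and O5-C3 form, and this is the substituted carbon at oxygen path. Both products are five-membered rings in which N2 and O5 stay bonded to each other. In both, C7-N2 drops to a single bond and C3-C6 drops from a triple to a double bond. The two paths start from the same pair of molecules, and the drawing separates them only by which end meets which. A drawing gives no distance, no charge and no energy.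

Can the structures alone say more? A forecaster who saw no number tried. The forecaster reasoned that C7 would be the more electrophilic end of the dipole and O5 the more nucleophilic one. The forecaster reasoned that the terminal carbon C6 would carry the larger share of both the occupied and the empty pi orbital because the aryl ring would share the density on C3. That should pair C7 with C6 and O5 with C3. The forecaster argued that the bromophenyl group on C3 would have to approach C7 on the substituted carbon at carbon path, while on the other path the aryl group would end up beside the small oxygen. The forecaster judged that the hydrogens on C7 would soften this effect. The forecaster expected that the substituted carbon at oxygen path would have the lower barrier, and it also guessed a size for the gap.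

Now the energies. Unless something else is named, an energy here is an electronic energy at ωB97M-V/def2-TZVP on geometries from B3LYP-D3(BJ)/def2-SVP in the gas phase and a barrier is counted from the separated molecules. The blind forecast that the substituted carbon at oxygen path would have the lower barrier holds: the barrier in electronic energy above the separated molecules at ωB97M-V/def2-TZVP//B3LYP-D3(BJ)/def2-SVP in the gas phase on the substituted carbon at oxygen path, 12.8 kcal/mol, is lower than that on the substituted carbon at carbon path, 14.5 kcal/mol. The blind forecast of 2.0 kcal/mol for the gap by which the substituted carbon at oxygen path would lie below the other, both barriers taken in electronic energy above the separated molecules at ωB97M-V/def2-TZVP//B3LYP-D3(BJ)/def2-SVP in the gas phase, came out 0.3 kcal/mol too large, which counts as a hit.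

What do the two barriers come to, path against path? Set side by side, the barrier in electronic energy above the separated molecules at ωB97M-V/def2-TZVP//B3LYP-D3(BJ)/def2-SVP in the gas phase of the substituted carbon at carbon path lies 1.7 kcal/mol above that of the substituted carbon at oxygen path. The substituted carbon at oxygen path is favoured over the substituted carbon at carbon path, of the paths computed.

A barrier is still one number per path, and a sceptic wants to see the structures behind it. What do the two saddle points look like? One shows 2.21 Å for C7-C3 and 2.03 Å for O5-C6 at the transition state of the substituted carbon at carbon path, and the other shows 2.07 Å for C7-C6 and 2.33 Å for O5-C3 at the transition state of the substituted carbon at oxygen path. Charges are IAO charges and bond orders are Wiberg bond orders in the IAO basis, at B3LYP-D3(BJ)/def2-SVP. Have the two new bonds come equally far on each path? C7-C3 and O5-C6 are about equally far along at the transition state of the substituted carbon at carbon path, whereas C7-C6 is further along than O5-C3 at the transition state of the substituted carbon at oxygen path. And where do the saddle points stand between the starting molecules and the rings? The transition state is early in both paths.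

Next, where does the charge sit at these two structures? Begin with the nitrone carbon. The charge on C7 at the transition state of the substituted carbon at oxygen path, -0.18 e, and that at the transition state of the substituted carbon at carbon path, -0.18 e, are about the same. At the oxygen, the charge on O5 at the transition state of the substituted carbon at oxygen path, -0.45 e, is more negative than that at the transition state of the substituted carbon at carbon path, -0.42 e. The alkyne carbons of one saddle point bear a charge of -0.24 e on C6 at the transition state of the substituted carbon at oxygen path and a charge of 0.00 e on C3. Those of the other bear a charge of -0.10 e on C3 at the transition state of the substituted carbon at carbon path and a charge of -0.14 e on C6.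

What of the two rings once they are closed? The reaction energy in electronic energy between the separate, relaxed molecules of the two sides at ωB97M-V/def2-TZVP//B3LYP-D3(BJ)/def2-SVP in the gas phase on the substituted carbon at oxygen path, -52.5 kcal/mol, is lower than that on the substituted carbon at carbon path, -50.7 kcal/mol. One check remains: what do the two barriers come to on the method that supplied the geometries? The barrier in electronic energy above the separated molecules at B3LYP-D3(BJ)/def2-SVP in the gas phase on the substituted carbon at carbon path, 10.1 kcal/mol, is higher than that on the substituted carbon at oxygen path, 6.8 kcal/mol.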